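`[Pd:2]<-1([c:1]2c(cccc2)Cn2ncc3c2ncnc3SCC=C)(<-[P:5](C)(C)C)(<-[CH2:3]=[CH2:6]1)[Br:4]`

Next to Pd2 I find an aryl ring, bonded through C1, and ethene, held side-on through C3 and C6. The carbon beside C1 carries a methylene, and that methylene leads to a nitrogen of a fused bicycle with an allyl sulfide on it. Here is the step: `[Pd:2]<-1([c:1]2c(cccc2)Cn2ncc3c2ncnc3SCC=C)(<-[P:5](C)(C)C)(<-[CH2:3]=[CH2:6]1)[Br:4]>>[Pd:2]<-12(<-[cH]3cccc(Cn4ncc5c(ncnc54)SCC=C)[c:1]13[CH2:6][CH2:3]2)(<-[P:5](C)(C)C)[Br:4]`

At the start Pd2 bears trimethylphosphine and bromide. In kind, the step is an insertion of an alkene into a bond between palladium and an aryl carbon. In the drawing C1-C6 forms while Pd2-C6 breaks and Pd2-C1 loosens; C3-C6 goes from double to single, and Pd2-C3 from dative to single. At the end I read a chain from Pd2 through C3 and C6 to C1. The bicycle and the allyl group stay untouched in the drawing. Both energies and geometries come from a neural network potential, OrbMol v2.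

The drawing leaves things open. Does the barrier include a turn of the ethene? What sits opposite what on Pd2? How far apart are C1 and C6 before the step begins? Does Pd2-C1 give way at the transition state? Does C3-C6 still look like an alkene there? Do the bonds to the phosphine and the bromide move too? What holds the moved ring at the end?

I take the ethene first. The alkene starts near the plane of the other ligands, so no turn from an upright form is in the barrier. On Pd2, C1 lies opposite Br4 at the start and C3 opposite P5 at the end, and no rearranged form was calculated.

Now the shape at the three points. C1-C6 runs from 2.73 Å at the start to 1.94 Å at the transition state and to 1.53 Å at the end. Pd2-C1 is 2.02 Å at the start and 2.13 Å at the transition state. Pd2-C6 comes to 2.35 Å at the transition state, against 2.37 Å at the start and 2.69 Å at the end. At the saddle point C3-C6 stands at 1.43 Å; it is 1.35 Å at the start and 1.52 Å at the end. At the saddle point Pd2-C3 is 2.07 Å, at the end 2.03 Å. Pd2-P5 is 2.34 Å at the transition state, against 2.27 Å at the start and 2.42 Å at the end. Pd2-Br4 runs from 2.54 Å through 2.48 Å in the transition state to 2.45 Å. At the end the ring that moved is held side-on by Pd2, through C1 and a neighbouring carbon, drawn as two arrows.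

OrbMol v2 aims to copy ωB97M-V/def2-TZVPD; a small network trained at this level on like steps corrected the electronic energies. I turn to the energies. The measure is gas-phase electronic energy, from the starting form. I read a saddle point 16.4 kcal/mol above the start. A single initial conformer underlies the barrier. The second minimum sits 4.1 kcal/mol below the first. That leaves a return barrier of 20.5 kcal/mol. The other steps of the cycle were not calculated.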